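`COC[C:3]1=[C:7](C(=O)OC)[C@H:6]2CC[C@@H:9]1[C:4]2=[O:5]`

Start with the groups. The ketone carbon C4 carries O5 and is joined to two ring carbons, C6 and C9, and each of those two bears one hydrogen. C6 stands next to C7, which holds the methyl ester group. C9 stands next to C3, which holds the methoxymethyl group. C3 and C7 share the one ring double bond, and two methylene groups link C6 to C9 by the other route. Drawn out, the skeleton is a six-membered ring with a one-carbon bridge across it, and the ketone carbon is that bridge.

The reaction as drawn is `COC[C:3]1=[C:7](C(=O)OC)[C@H:6]2CC[C@@H:9]1[C:4]2=[O:5]>>COC[C:3]1=[CH:9]CC[CH:6]=[C:7]1C(=O)OC.[C-:4]#[O+:5]`. As drawn, from left to right, this step is a cheletropic loss of carbon monoxide from a cyclic ketone to a diene.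

Reading the two sides against each other, C6-C4 and C9-C4 both break, and C4 leaves with O5 as carbon monoxide. C6-C7 rises to a double bond, C3-C9 rises to a double bond, C4-O5 rises to a triple bond, and C7-C3 drops to a single bond. C6 and C9 each end up as a ring carbon with a double bond and one hydrogen. The ester group and the methoxymethyl group stay on their carbons, the two methylene groups stand the same on both sides, and the six-membered ring stays in the diene.

Two things stay open: how high the barrier is and where the transition state lies. The level is B3LYP-D3(BJ)/def2-SVP in the gas phase, the energies are given in electronic energy and a barrier is counted from the minimum at the reactant end of the path, unless something else is named. By bond order is meant the Wiberg bond order in the IAO basis, by charge the IAO charge. The path runs in one stage.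

Look at C4 and its bonds to C6 and C9. In the calculation, once 25% of the stretch of the path in which the bonds change lies behind, the electronic energy at B3LYP-D3(BJ)/def2-SVP in the gas phase has come to 23.3 kcal/mol above the minimum at the reactant end of the path; C6-C4 measures 1.75 Å (bond order 0.77), C9-C4 measures 1.92 Å (0.63).

Where does the transition state lie? 51% of the stretch of the path in which the bonds change lies before the transition state.

How high is it? The computed path has a barrier that comes to 34.6 kcal/mol in electronic energy above the minimum at the reactant end of the path at B3LYP-D3(BJ)/def2-SVP in the gas phase. Right beside it stands a barrier that comes to 38.2 kcal/mol in electronic energy above the minimum at the reactant end of the path at ωB97M-V/def2-TZVP//B3LYP-D3(BJ)/def2-SVP in the gas phase.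

How far have the two breaking bonds moved at the transition state? The two breaking bonds have made 59% of their change in bond order at the transition state, on average: by that measure (under 40% early, over 60% late) it is central; where it lies on the way, in per cent of the stretch, is another measure.

Past the transition state, the atoms to watch are still C4, C6 and C9. Next, once 73% of the stretch of the path in which the bonds change lies behind, the electronic energy at B3LYP-D3(BJ)/def2-SVP in the gas phase has come to 29.5 kcal/mol above the minimum at the reactant end of the path; C6-C4 measures 2.31 Å (bond order 0.17), C9-C4 measures 2.41 Å (0.14).

From the point at 73% of that stretch the energy has 19.8 kcal/mol yet to fall to the minimum at the product end of the path. The step has a 9.7 kcal/mol reaction energy in electronic energy between the minima at the two ends of the path at B3LYP-D3(BJ)/def2-SVP in the gas phase.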